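`[CH3:8][OH:9].Clc1ccc([N:5]=[CH2:6])cc1`

The question asks how far along its path the saddle point of this step lies, and how that position stands among the steps of its class.

C8 is the carbon of methanol: it carries H8, two other hydrogens and O9, and O9 carries H9. C6 is the methylene end of the imine: it carries H8's future neighbours, two hydrogens, and stands double-bonded to N5. C6 bears no substituent other than those hydrogens. N5 bears a benzene ring directly, and that ring has a chlorine on the carbon para to N5. The chlorine is the one atom other than carbon and hydrogen on that ring, and it stands on no reacting atom. Every species as drawn is neutral.

The reaction as drawn is `[CH3:8][OH:9].Clc1ccc([N:5]=[CH2:6])cc1>>[CH2:8]=[O:9].Clc1ccc([NH:5][CH3:6])cc1`.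

The step drawn here, read from left to right, is an uncatalysed transfer of two hydrogens from an alcohol to an imine.

Four heavy atoms take part: C8 and O9 on the methanol side, C6 and N5 on the imine side. Two bonds form, H8-C6 and H9-N5. Two bonds break, H8-C8 and O9-H9. H8 therefore moves from carbon to carbon, and H9 moves from oxygen to nitrogen. All four of these bonds involve H8 or H9, and no carbon, nitrogen or oxygen of methanol becomes bonded to a carbon, nitrogen or oxygen of the imine. The two molecules come apart again as two molecules, with the two hydrogens exchanged between them.

C8-O9 rises to a double bond, and methanol becomes formaldehyde, whose carbon keeps the two other hydrogens. C6-N5 drops to a single bond, and the imine becomes a secondary amine. In that amine C6 is a methyl group carrying the former H8 and its two original hydrogens, and N5 carries the former H9, the methyl group and the chlorinated benzene ring. The ring bonds and the carbon-chlorine bond stand unchanged on both sides of the arrow.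

Energies are electronic, at B3LYP-D3(BJ)/def2-SVP in the gas phase, counted from the complex of the two partners; how far a bond has come means the share made of its change in Wiberg bond order between the path's two ends.

The barrier comes to 29.4 kcal/mol, the reaction energy to -5.1 kcal/mol.

The saddle point in numbers: H8-C6 1.51 Å (bond order 0.35), H9-N5 1.16 Å (bond order 0.58), H8-C8 1.28 Å (bond order 0.59) and O9-H9 1.33 Å (bond order 0.31).

At the saddle point the four forming and breaking bonds have come 50% of their way on the mean; its class, 38 steps computed alike, has a median of 52%, with eight of ten from 49% to 56%: this step lies at the lower edge of that span, within a point of its end.

Halved at the median of their reaction energies, +2.2 kcal/mol, these steps show a median of 50% at the saddle points of the less uphill half and of 53% in the other half: in this class the bonds have come less far at the saddle points of the less uphill steps; this step is of the less uphill half.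

Its class beside two others computed alike, in the order of their median reaction energies; each gives that median and the median of how far the bonds have come at the saddle points: a Diels-Alder reaction with an alkyne as the dienophile, 78 steps: -54.9 kcal/mol, 29%; a hetero-Diels-Alder reaction of a diene with a heterodienophile, 616 steps: -15.4 kcal/mol, 43%; this step's class, 38 steps: +2.2 kcal/mol, 52%.

On a next step of this step's class allow for 4 points to either side of the class's median: eight of ten or more of its steps lie within that; less far the less uphill that next step is.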